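What has to be made and what has to be broken in `COC[C@@H:5]([CH:8]=[CH2:6])[N+:7](C)(C)[O-:9]>>COC/[CH:5]=[CH:8]\[CH2:6][O:9][N:7](C)C`?

C6-O9 has to form and C5-N7 has to break. As drawn, from left to right, this step is a [2,3]-Meisenheimer rearrangement of an allylic amine oxide. Take the reactant, where N7 carries a formal positive charge and O9 a formal negative charge. N7 is bonded to two methyl groups, O9 and C5. C5 is a stereocentre as drawn: it carries one hydrogen, a methoxymethyl group, N7 and C8. C8 is the inner carbon of a vinyl group whose terminal methylene is C6. Now read the product. C6-C8 drops to a single bond, and C8-C5 rises to a double bond. That double bond is drawn cis, with the methoxymethyl group on C5 and the methylene C6 on the same side of it. C5 is now an alkene carbon, and the product has no stereocentre. C6 is bonded to C8 and O9, and O9 links C6 to N7. N7 has three single bonds, to O9 and the two methyl groups, and the product carries no formal charges.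

The barriers told here are electronic energies, all at B3LYP-D3(BJ)/def2-SVP; each barrier stands above the reactant at its lowest located minimum; the structures are the gas-phase ones throughout, and a solvent model is laid on them in single-point calculations. From the gas phase to a conductor-like polarizable continuum model of acetonitrile this step's barrier goes from 14.7 kcal/mol to 18.7 kcal/mol, and the shift is +4.0 kcal/mol. Among the steps counted for the class, 91 in all, eight of ten shifts lie from +2.1 kcal/mol to +5.6 kcal/mol, around a median of +4.3 kcal/mol; this step is one of the counted; it lies within that span. If a further step of this class is in question, its barrier in the gas phase plus 4.3 kcal/mol stands for the one in the conductor-like model of acetonitrile, in most cases within 2.2 kcal/mol, the farthest that the span runs from its median; the margin tells how well the one medium's barrier can stand in for the other's, nothing on the continuum model's accuracy; with 2.2 kcal/mol of margin on 4.3 kcal/mol, eight cases of ten share the sign of the shift, while its size runs from +2.1 kcal/mol to +5.6 kcal/mol: which way is settled, how far is not. Taking this step as the case, 14.7 kcal/mol plus 4.3 kcal/mol is 19.0 kcal/mol; the barrier computed in the conductor-like model of acetonitrile is 18.7 kcal/mol, and that leaves 0.3 kcal/mol, inside the margin; had nothing been added, 4.0 kcal/mol would lie between the two.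

How often such an estimate holds was counted on some computed cases of the class; for further cases it may hold less often.

On the same geometries the more reliable ωB97M-V/def2-TZVP gives this step a gas-phase barrier of 25.1 kcal/mol.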